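Two bonds have to be made in `C[C:4]#[N+:6][CH2-:9].C[C:7](C)=[CH:8][N+](=O)[O-]>>C[C:4]1=[N:6][CH2:9][C:7](C)(C)[C@H:8]1[N+](=O)[O-]`: C4-C8 and C9-C7. C8-C7 drops to a single bond, and C9-N6 is drawn single on both sides. As drawn, from left to right, this step is a 1,3-dipolar cycloaddition of a nitrile ylide to an alkene.

Take the two partners in turn. In `[CH2-:9][N+:6]#[C:4]C` a methyl group sits on C4, C4 is triple-bonded to N6, and N6 is joined to the methylene carbon C9. N6 carries the formal positive charge and C9 the formal negative one. In `C[C:7](C)=[CH:8][N+](=O)[O-]` C7 holds two methyl groups, and it is double-bonded to C8, which holds one hydrogen and the nitro group. So the two ends of the ylide, C4 and C9, each have to find a carbon of the alkene: C4 goes to C8 and C9 goes to C7. Neither partner has a ring, so the new ring comes only from the two new bonds. The product `C[C:4]1=[N:6][CH2:9][C:7](C)(C)[C@H:8]1[N+](=O)[O-]` has a five-membered ring. In that ring C7 holds both methyl groups, C8 holds the nitro group and is drawn as a stereocentre, and C4 keeps its methyl group and a double bond to N6. The methylene carbon C9 keeps its two hydrogens.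

A chemist planning this step wants to know what it costs and what it gives back, and for that the calculation is the guide. From here on, energies are given in electronic energy at B3LYP-D3(BJ)/def2-SVP in the gas phase and a barrier is counted from the complex of the two partners, unless something else is named. The bond orders are of Wiberg's kind, in the IAO basis and the charges are IAO charges.

Take the two carbon pairs C4-C8 and C9-C7 as the calculation has them on the path: once 25% of the stretch of the path in which the bonds change lies behind, the electronic energy at B3LYP-D3(BJ)/def2-SVP in the gas phase has come to 5.2 kcal/mol above the complex of the two partners; C4-C8 measures 2.63 Å (bond order 0.08), C9-C7 measures 2.62 Å (0.16). Where does the transition state lie? 35% of the stretch of the path in which the bonds change lies before the transition state. How high is the climb to it? The calculation gives a 5.7 kcal/mol barrier above the complex of the two partners, in electronic energy at B3LYP-D3(BJ)/def2-SVP in the gas phase. Beside it stands a 7.3 kcal/mol barrier above the complex of the two partners, in electronic energy at ωB97M-V/def2-TZVP//B3LYP-D3(BJ)/def2-SVP in the gas phase. Is that transition state early or late? Early or late is judged here by the bond orders: on average the two forming bonds have come 20% of their way at the transition state (early under 40%, late over 60%), which makes it early; the place on the way, in per cent of the stretch, is a second measure. Along the path the bonds change in one stage.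

Turn again to C4-C8 and C9-C7 in the calculation: once 75% of the stretch of the path in which the bonds change lies behind, the electronic energy at B3LYP-D3(BJ)/def2-SVP in the gas phase has come to 19.4 kcal/mol below the complex of the two partners; C4-C8 measures 2.10 Å (bond order 0.59), C9-C7 measures 1.79 Å (0.83). From the point at 75% of that stretch the energy has 43.0 kcal/mol yet to fall to the minimum at the product end of the path. The path has a reaction energy that comes to -62.4 kcal/mol between the minima at the two ends of the path, in electronic energy at B3LYP-D3(BJ)/def2-SVP in the gas phase. B3LYP-D3(BJ)/def2-SVP puts this step's reaction energy too high: on the same geometries ωB97M-V/def2-TZVP gives -72.4 kcal/mol.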